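In this case the forecaster could see the drawn structures of one step and the list of bonds that change. It could not see any number of the calculation, so every energy and every distance at the saddle point lay outside its view. The step as drawn is `C[C@H](c1ccc(F)cc1)[CH:7]=[O+:8][BH3-:1]>>C[C@H](c1ccc(F)cc1)[CH2:7][O:8][BH2:1]`. As drawn, from left to right, this step is a hydride shift from boron to carbon in the Lewis adduct of a borane and a carbonyl compound.

On the left, O8 carries a formal positive charge and B1 a formal negative charge, and B1 bears three hydrogens, H1 among them. C7 is double-bonded to O8, and the carbon beside C7 holds a methyl group and a para-fluorophenyl ring. On the right, the formal charges are gone, the former H1 stands on C7, and O8 links C7 to B1. As drawn, H1-C7 forms, B1-H1 breaks, and C7-O8 drops to a single bond.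

The forecaster reasoned that the step would exchange a weak boron-hydrogen bond for a strong carbon-hydrogen bond. The forecaster reasoned that the formal charges on boron and oxygen would be neutralised in the same move. It expected the hydrogen to pass through a pre-organised four-centre arrangement. The forecaster concluded that so favourable a rearrangement should have a low barrier. The forecaster judged that a strongly favourable step should have an early transition state. In that structure the B1-H1 bond should be stretched only modestly from its normal length, and the forecaster expected H1-C7 to be still long. The whole geometry should resemble the reactant complex more than the product.

Energies come next. Unless something else is named, an energy here is an electronic energy at ωB97M-V/def2-TZVP on geometries from B3LYP-D3(BJ)/def2-SVP in the gas phase, and a barrier is counted from the minimum at the reactant end of the path. The path runs in one stage. Between the two ends, the calculation finds a reaction energy in electronic energy between the minima at the two ends of the path at ωB97M-V/def2-TZVP//B3LYP-D3(BJ)/def2-SVP in the gas phase that comes to -37.4 kcal/mol. The hydrogen's passage from boron to carbon costs a barrier of 13.6 kcal/mol in electronic energy above the minimum at the reactant end of the path at ωB97M-V/def2-TZVP//B3LYP-D3(BJ)/def2-SVP in the gas phase. The blind forecast of 8.0 kcal/mol for the barrier in electronic energy above the minimum at the reactant end of the path at ωB97M-V/def2-TZVP//B3LYP-D3(BJ)/def2-SVP in the gas phase lies 5.6 kcal/mol under the calculated value.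

The geometry of the new bond is the next matter, and the optimised structures give an H1-C7 distance of 1.10 Å at the product end of the path and an H1-C7 distance of 2.09 Å at the transition state. The forecast of 1.45 Å for H1-C7 is 0.64 Å shorter than the calculated value. For the bond that breaks, the same calculation has a B1-H1 distance of 1.22 Å at the reactant end of the path and a B1-H1 distance of 1.24 Å at the transition state. The forecast of 1.33 Å for B1-H1 is 0.09 Å longer than the calculated value and counts as a hit.

What remains is the question of how far the bonds have come at the saddle point. Charges are IAO charges and bond orders are Wiberg bond orders in the IAO basis, at B3LYP-D3(BJ)/def2-SVP. The new bond carries an H1-C7 bond order of 0.06 at the transition state, and the bond that breaks carries a B1-H1 bond order of 0.88. Between the heavy atoms the optimised structure has a C7-O8 bond order of 1.52 and a B1-O8 bond order of 0.54. The migrating hydrogen carries a charge of -0.02 e on H1 at the reactant end of the path and a charge of -0.03 e on H1 at the transition state. The receiving carbon carries a charge of 0.28 e on C7 at the reactant end of the path and a charge of 0.32 e on C7 at the transition state. Expressed as progress, H1-C7 stands at 4% of its change in bond order, and B1-H1 stands at 9% of its change in bond order. The two forming and breaking bonds have made 6% of their change in bond order on average. The blind forecast that the transition state would be early holds: the transition state is early.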